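Amino groups and methyl groups sit on the four carbons of the chain in `C[C:5](/[C:3](N)=[CH:4]/N)=[C:8](/C)N>>C[C:5]1=[C:3](N)[CH:4](N)[C:8]1(C)N`. A class here gathers steps in which the same bonds change; in this step a carbon-carbon bond forms, a carbon-carbon single bond becomes a double bond and two carbon-carbon double bonds become single bonds; its fellow members are steps that start from one molecule, from a public data set, recomputed here. Of a structure only the changing bonds, and which of them have an atom in common, decide on membership; 10 non-hydrogen atoms is the largest member's size. The reactant `C/[C:8](N)=[C:5](C)\[C:3](N)=[CH:4]\N` is an open-chain conjugated diene: its backbone runs C4, C3, C5, C8, with the double bonds C3-C4 and C5-C8 joined through the single bond C3-C5. C4, at one end of the chain, carries an amino group and a hydrogen, and its neighbour C3 carries an amino group. C8, at the other end, carries an amino group and a methyl group, and its neighbour C5 carries a methyl group. The two chain ends are the atoms that join, as the new bond C8-C4 forms. C3-C4 drops to a single bond, C5-C8 drops to a single bond, and C3-C5 rises to a double bond. The product `C[C:5]1=[C:3](N)[CH:4](N)[C:8]1(C)N` is a cyclobutene, with a four-membered ring of C3, C4, C8 and C5. Its double bond lies between C3, bearing the amino group, and C5, bearing the methyl group. C4 now bears a hydrogen, an amino group and the new bond to C8, while C8 is a saturated ring carbon bearing a methyl group and an amino group. Gas phase, electronic energies, barriers from the minimum at the reactant end of the path; the geometries come from B3LYP-D3(BJ)/def2-SVP. From M06-2X/def2-TZVP to ωB97M-V/def2-TZVP this step's barrier goes from 31.8 kcal/mol to 30.5 kcal/mol: by -1.3 kcal/mol. Among the 388 steps of its class computed alike the median move is -1.5 kcal/mol; between -1.9 kcal/mol and -1.1 kcal/mol lie eight of ten: this step lies inside that span. What to allow for on a next step of this class computed alike: 0.4 kcal/mol around the barrier at M06-2X/def2-TZVP with the class's median added, as in eight of ten or more of these steps. With nothing added this step's barriers at M06-2X/def2-TZVP and at ωB97M-V/def2-TZVP lie 1.3 kcal/mol apart; adding the median gives 30.3 kcal/mol and leaves 0.2 kcal/mol: within the allowance. This step is one of the 388 steps counted.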